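We put the whole structure on the board: `O=C(N[CH2:8][C@@H:6]1[CH2:2][N:7]([CH:4]2Cc3ccccc3C2)[CH2:5][CH2:1][CH2:3]1)c1cc([N+](=O)[O-])c2cccnc2c1O`. We begin at the quinoline end, a benzene ring fused to a pyridine ring. The benzene half carries a nitro group, a hydroxyl group and, on the carbon beside the hydroxyl, the carbonyl of an amide. The amide nitrogen leads to C8, a methylene, and C8 leads to C6, where we step onto the saturated ring. From C6 we walk along C6-C2 to N7, then along N7-C5 and C5-C1, and C1-C3 and C3-C6 bring us back to where we entered. This loop is a piperidine. No bond forms or breaks: this is a piperidine ring leaving its chair. Only C6 and N7 carry anything on the loop, with C2 between them, while C1, C3 and C5 are bare methylenes. N7 holds C4, the carbon of the indane unit that sits between its methylene groups, and its benzene ring hangs away from the piperidine. The origin of the structures and energies is a neural network potential named OrbMol v2.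

Start and end are drawn alike, with identical bonds, and the drawing leaves the ring's shape open. How do C8 and C4 stand on the ring at the start? What shape does the ring reach at the far end? Does the ring pucker deepen before or after the top? Does N7 change its geometry along the way? And what is the barrier?

We take the substituents first. In the chair, C8 on C6 is axial and C4 on N7 is equatorial. The path starts from this chair, which need not be the lower one. The two minima are a chair and a twist-boat. Next we follow the ring as a whole. At the top of the barrier the ring's puckering amplitude comes to 0.59 Å; it is 0.58 Å in the chair and 0.79 Å in the twist-boat. Then we look at the nitrogen alone. The total of the bond angles around N7 is about 340° in the chair, 335° at the top of the barrier and about 340° in the twist-boat. The potential was trained to match ωB97M-V with def2-TZVPD. With the shapes on the board, we move to the energies.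

The measure is gas-phase electronic energy, from the first minimum. Leaving the chair, the ring crosses a barrier of 8.9 kcal/mol. The path began from one initial conformer. The end lies 3.5 kcal/mol above the start, and we write 5.4 kcal/mol for the reverse step beside it. The step stops before the opposite chair, which was not calculated.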